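`C[C:5]([CH:4]=[CH2:3])=[CH2:8].Fc1c(F)c(F)c(C[CH:2]=[O:7])c(F)c1F>>C[C:5]1=[CH:4][CH2:3][C@H:2](Cc2c(F)c(F)c(F)c(F)c2F)[O:7][CH2:8]1`

`FC(F)(F)[C:5]([CH:4]=[CH2:3])=[CH2:8].Fc1c(F)c(F)c(C[CH:2]=[O:7])c(F)c1F>>Fc1c(F)c(F)c(C[C@@H:2]2[CH2:3][CH:4]=[C:5](C(F)(F)F)[CH2:8][O:7]2)c(F)c1F`

The pair shown is made of two reactions of a single class: each time, from left to right as drawn, a hetero-Diels-Alder reaction of a diene with a heterodienophile.

The single change between the two structures is the group on C5: the methyl member carries a methyl group there, the trifluoromethyl member a trifluoromethyl group. The left-hand side of each reaction holds two molecules. One is a diene whose carbon chain runs C3, C4, C5, C8, with double bonds C3-C4 and C5-C8. The other is an aldehyde: its carbonyl carbon C2 is double-bonded to O7 and joined through a methylene to a pentafluorophenyl ring. The right-hand side of each reaction holds one molecule, with a six-membered ring of five carbons and one oxygen, the atoms in the order O7, C2, C3, C4, C5, C8. Its new bonds are C3-C2 and C8-O7, both single. C3-C4 drops to a single bond, C5-C8 drops to a single bond, C2-O7 drops to a single bond, and C4-C5 rises to a double bond. No pair of atoms bonded on the left-hand side is parted on the right-hand side. On the left-hand side the changed group sits on C5, itself an atom whose bonds change, next to C4 and C8. On the right-hand side it sits on that same carbon, now a ring atom at the double bond C4-C5, next to C8, which carries the new bond to O7, and two bonds from C3, which carries the new bond to C2.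

What is compared throughout is the electronic reaction energy in the gas phase; the same structures, those optimised at B3LYP-D3(BJ)/def2-SVP, are used at both levels; either member's reaction energy is a difference between the separate, relaxed molecules of the two sides: right-hand side less left-hand side; a difference of 1.0 kcal/mol or less is too close to call; above that, the lower reaction energy is the more negative or less positive one. Taken at B3LYP-D3(BJ)/def2-SVP, the reaction energy is -29.4 kcal/mol in the methyl member's case and -31.0 kcal/mol in the trifluoromethyl member's: the trifluoromethyl member is lower in reaction energy by 1.6 kcal/mol. The methyl member has a reaction energy of -22.5 kcal/mol at B3LYP-D3(BJ)/def2-TZVP, the trifluoromethyl member one of -24.2 kcal/mol; the two differ by 1.7 kcal/mol, with the trifluoromethyl member the lower. On paper, the trifluoromethyl member's reaction forwards and the methyl member's backwards add up to an exchange, whose energy is the trifluoromethyl member's reaction energy less the methyl member's. As the level changes, the methyl member's reaction energy shifts by +6.9 kcal/mol, the trifluoromethyl member's by +6.8 kcal/mol: the difference goes from -1.6 kcal/mol to -1.7 kcal/mol, a change of 0.1 kcal/mol. Within the class (1,499 counted pairs from 1,358 reactions), the median sizes are 7.2 kcal/mol for the shift of a reaction energy and 0.5 kcal/mol for the change of a difference; in eight pairs out of ten the change stays at 1.1 kcal/mol or less; 1,075 pairs can be ranked at B3LYP-D3(BJ)/def2-SVP, and at B3LYP-D3(BJ)/def2-TZVP the ranking is unchanged in 990, reversed in 3 and lost, as too close, in 82; this pair was itself counted for the class. For one more pair from the class, take the difference at B3LYP-D3(BJ)/def2-TZVP to be its value at B3LYP-D3(BJ)/def2-SVP: within 1.1 kcal/mol of that value eight times out of ten; the lower member stays the lower in 990 of 1,075 pairs that can be ranked; single reaction energies are shifted at least twice as much, 7.2 kcal/mol against 0.5 kcal/mol in the median; what is measured is the change of level, not the error of either level. Carried over unchanged, this pair's difference would be off by 0.1 kcal/mol, within the 1.1 kcal/mol allowed; the ranking is the same both times: the trifluoromethyl member lies lower at B3LYP-D3(BJ)/def2-SVP and at B3LYP-D3(BJ)/def2-TZVP.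

How often such an estimate holds was counted on some computed cases of the class; for further cases it may hold less often.

On the same geometries the more reliable ωB97M-V/def2-TZVP gives reaction energies of -29.8 kcal/mol for the methyl member and -31.3 kcal/mol for the trifluoromethyl member.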